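`C=C[N:8]=[N+:6]=[N-:1].c1ccc(C[C:4]#[CH:5])nc1`

Two bonds have to be made, N8-C4 and N1-C5, and I write the step down as drawn: `C=C[N:8]=[N+:6]=[N-:1].c1ccc(C[C:4]#[CH:5])nc1>>C=C[n:8]1[n:6][n:1][cH:5][c:4]1Cc1ccccn1`. Nothing has to break outright. That still leaves C4-C5, drawn triple on the left and a ring bond on the right, and the double bonds N8-N6 and N6-N1, which also stand in the ring on the right.

As drawn, from left to right, this step is a 1,3-dipolar cycloaddition of an azide to an alkyne.

I start with the azide, `C=C[N:8]=[N+:6]=[N-:1]`. Its chain of three nitrogens runs N8, N6, N1, and N8 carries the ethenyl group. Then the alkyne, `[CH:5]#[C:4]Cc1ccccn1`. C5 is the terminal carbon and bears the hydrogen. C4 carries the methylene group, and that group links to a pyridine ring at the carbon next to the ring nitrogen. Now I join them. N8 goes to C4, N1 goes to C5, and the chain of nitrogens closes on the two carbons into a five-membered ring. That is the product, `C=C[n:8]1[n:6][n:1][cH:5][c:4]1Cc1ccccn1`. The ethenyl group stays on N8, and the methylene group stays on C4.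

The geometries come next. The saddle point and the minima on both sides were optimised at B3LYP-D3(BJ)/def2-SVP. The other two levels, M06-2X/6-31G(d) and ωB97X-D/6-311+G(d,p), are single points on those geometries.

Now the energies. Energies are given in electronic energy at B3LYP-D3(BJ)/def2-SVP in the gas phase and a barrier is counted from the separated molecules, unless something else is named. What do I need to know? How high is the barrier at the level of the geometry? How far does the number differ at each of the other two levels, and in which direction? What does each level give for the reaction energy?

I take the shifts one level at a time, in the order I named the levels. With B3LYP-D3(BJ)/def2-SVP as the reference, M06-2X/6-31G(d)//B3LYP-D3(BJ)/def2-SVP gives a barrier, counted from the separated molecules, that is 5.0 kcal/mol higher, in electronic energy in the gas phase. Now the second single-point level. With B3LYP-D3(BJ)/def2-SVP as the reference, ωB97X-D/6-311+G(d,p)//B3LYP-D3(BJ)/def2-SVP gives a barrier, counted from the separated molecules, that is 6.5 kcal/mol higher, in electronic energy in the gas phase.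

Next I want the barriers themselves, in the same order, with the level of the geometry in front. With the saddle point and the minima on both sides kept as optimised at B3LYP-D3(BJ)/def2-SVP, the barrier in electronic energy above the separated molecules in the gas phase comes to 11.9 kcal/mol at B3LYP-D3(BJ)/def2-SVP, 16.9 kcal/mol at M06-2X/6-31G(d) and 18.4 kcal/mol at ωB97X-D/6-311+G(d,p).

That leaves the step as a whole, from the two reactants to the product. The calculation gives a -73.5 kcal/mol reaction energy at B3LYP-D3(BJ)/def2-SVP in the gas phase, in electronic energy, between the separate, relaxed molecules of the two sides. The second level brings a -78.1 kcal/mol reaction energy at M06-2X/6-31G(d)//B3LYP-D3(BJ)/def2-SVP in the gas phase, in electronic energy, between the separate, relaxed molecules of the two sides. The third level brings a -73.9 kcal/mol reaction energy at ωB97X-D/6-311+G(d,p)//B3LYP-D3(BJ)/def2-SVP in the gas phase, in electronic energy, between the separate, relaxed molecules of the two sides.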